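`O=[S@:4]1[CH2:7][C:1](c2cccc(Cl)c2)=[CH:5][CH2:8][O:6]1`

The bonds change inside one ring: S4, C7, C1, C5, C8 and O6, six atoms closed up in the sultine of `O=[S@:4]1[CH2:7][C:1](c2cccc(Cl)c2)=[CH:5][CH2:8][O:6]1>>O=[S:4]=[O:6].Clc1cccc([C:1](=[CH2:7])[CH:5]=[CH2:8])c1`. The step drawn here, read from left to right, is a retro-hetero-Diels-Alder loss of sulfur dioxide from a sultine to a diene. Round the ring as drawn: S4 is a stereocentre, bonded to O6 and to C7, and it carries an exocyclic oxygen on a double bond. C7 and C8 are both methylene carbons. C7 is bonded to C1, which bears the meta-chlorophenyl group; C8 is bonded to C5, which bears one hydrogen. C1-C5 is the ring's double bond. Two bonds break: C7-S4 and C8-O6. C1-C5 drops to a single bond. C7-C1 rises to a double bond. C5-C8 rises to a double bond. O6-S4 rises to a double bond. New on the right: sulfur dioxide, with S4 double-bonded to two oxygens and bearing no carbon, and a diene with methylene ends at C7 and C8. In this class one molecule passes through the saddle point; level, geometries and harmonic frequencies: B3LYP-D3(BJ)/def2-SVP, gas phase; both barriers count from the reactant at its lowest located minimum. A barrier with zero-point energy is the electronic barrier plus the change in the energy that vibrations retain at absolute zero. -1.8 kcal/mol: that is the correction of this step, whose barrier is 19.0 kcal/mol in electronic energy and 17.2 kcal/mol with zero-point energy. Four in five of 324 counted steps of the class show a correction from -1.9 kcal/mol to -1.5 kcal/mol, median -1.7 kcal/mol; this step's correction lies inside that range. With 1.7 kcal/mol taken off, the electronic barrier met the barrier with zero-point energy within 0.2 kcal/mol in at least four of five counted steps; the same serves for a further step of the class. 19.0 kcal/mol less 1.7 kcal/mol leaves 17.3 kcal/mol; computed: 17.2 kcal/mol; the gap, 0.1 kcal/mol, lies inside the margin.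

How often such an estimate holds was counted on some computed cases of the class; for further cases it may hold less often.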